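Look at the molecule before you reach for a number. The reactant is `C[CH2:3][C:6](=O)[NH:9][CH:1]=O`: an ethyl group whose methylene carbon is C3, bonded to the acyl carbon C6; C6 is bonded to the nitrogen N9, and N9 carries the formyl carbon C1. The products are `C[CH2:3][CH:1]=O` and `O=[C:6]=[NH:9]`. What has to happen between the two drawings? C3-C6 breaks and N9-C1 breaks, while C3-C1 forms as a new bond. The ethyl group leaves one acyl carbon and arrives at the formyl carbon, and what remains of C6 and N9 departs as the second product. Trace the four labelled atoms round, C3, C6, N9, C1, and you see that they close a ring of four atoms at the transition state.

How high is the barrier for such an exchange? You have no computer in your head, but you can lean on relatives of this reaction. What makes them relatives?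

The class is defined by the bonds that form, break and change their bond order (C3-C1 forms, C3-C6 and N9-C1 break, and N9-C6 changes its bond order), by one reactant molecule and by the RGD1 data set, computed anew at B3LYP-D3(BJ)/def2-SVP; nothing else is shared by rule. The numbers of the class are counted over 31 of the reactions of this class from the RGD1 data set that we have computed anew, each with a path of our own that joins its two ends.

Before the energies, the convention, said once: the level is ωB97M-V/def2-TZVP//B3LYP-D3(BJ)/def2-SVP in the gas phase and the energies are given in electronic energy, unless something else is named; a barrier is counted from the minimum at the reactant end of the path. Over that set the calculations yield a median barrier of the class of 84.1 kcal/mol in electronic energy above the minimum at the reactant end of the path. That median is your anchor. How wide is the spread around it? At one end stands a 10th-percentile barrier of the class of 68.0 kcal/mol. At the other end stands a 90th-percentile barrier of the class of 101.0 kcal/mol.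

Now apply the card to our molecule. Here the class card's estimate of 84.1 kcal/mol for the barrier in electronic energy above the minimum at the reactant end of the path at ωB97M-V/def2-TZVP//B3LYP-D3(BJ)/def2-SVP in the gas phase, made without this reaction, came out 5.3 kcal/mol too low. How good is this way of estimating over the set itself? The count yields a mean absolute error of 12.4 kcal/mol for the card's own estimate of the barrier in electronic energy (the median of the other members), each member left out in turn.

What does the case's own saddle point cost, then? For this reaction the calculation finds an 89.4 kcal/mol barrier in electronic energy above the minimum at the reactant end of the path at ωB97M-V/def2-TZVP//B3LYP-D3(BJ)/def2-SVP in the gas phase. And where do the products lie? The path ends with a reaction energy of 17.0 kcal/mol in electronic energy between the minima at the two ends of the path at ωB97M-V/def2-TZVP//B3LYP-D3(BJ)/def2-SVP in the gas phase.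

Turn to the geometry of the four-atom ring. What does the set tell you about the new bond? Its saddle points show a median C3-C1 length of 1.95 Å at the transition states of the class. For the breaking bond to the acyl carbon, the spread runs from a 10th-percentile C3-C6 length of 1.76 Å to a 90th-percentile C3-C6 length of 2.47 Å.

Take the three bonds of our case in turn. For the new bond, the class card's estimate of 1.97 Å for C3-C1 at the transition state, made without this reaction, came out 0.08 Å too long. For the bond between the methylene carbon and the acyl carbon, the class card's estimate of 2.07 Å for C3-C6 at the transition state, made without this reaction, came out 0.11 Å too short. For the bond from nitrogen to the formyl carbon, the class card's estimate of 1.59 Å for N9-C1 at the transition state, made without this reaction, came out 0.04 Å too short. The optimised saddle point itself has lengths of 1.89 Å for C3-C1 and 2.18 Å for C3-C6 and 1.63 Å for N9-C1 at the transition state. Which of the two bonds at C3 is the longer there? In the optimised geometry, C3-C6 at the transition state, 2.18 Å, is longer than C3-C1, 1.89 Å.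

How far have the two breaking bonds come, and where on the path does the saddle point stand? For that you need a measure of bonding: the bond orders are of Wiberg's kind, in the IAO basis, at B3LYP-D3(BJ)/def2-SVP. By that measure, at the transition state, C3-C6 is further along than N9-C1, and this is a central transition state.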